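Let us begin with what the forecaster has on the board: the structures, the bonds that change, the level, the medium and the question. What it lacks is every number of the calculation. We write the step up the same way: `[CH:7]#[N+:8][NH-:6].C1CC[C:4](C2CC2)=[CH:1]C1>>C1CC[C@:4]2(C3CC3)[NH:6][N:8]=[CH:7][C@@H:1]2C1`. As drawn, from left to right, this step is a 1,3-dipolar cycloaddition of a nitrile imine to an alkene. Partner A is `[CH:7]#[N+:8][NH-:6]`, which bears N6, C7 and N8, and partner B is `[CH:1]1=[C:4](C2CC2)CCCC1`, which bears C1 and C4.

Let us read the drawing slowly. In partner A, C7 carries a triple bond to N8, N8 carries the formal positive charge, and N6, bonded to N8, carries the formal negative charge. In partner B, a six-membered ring holds the double bond C1-C4. C1 bears one hydrogen, and C4 bears the cyclopropyl group. Two bonds form, C7-C1 and N6-C4, and they close a five-membered ring fused to the six-membered one. C1-C4 drops to a single bond, and C7-N8 drops to a double bond.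

Now we follow the forecaster with only this drawing in hand. The forecaster reasoned that a small and highly reactive dipole should have a low intrinsic barrier. It expected the cyclopropyl group on C4 to have to rotate away from the incoming nitrogen, and that motion should add to the barrier. The forecaster reasoned that these two terms should combine into one figure for the climb. For the geometry, the forecaster reasoned that the carbon end of the dipole should carry the larger frontier orbital coefficient and should attack the less substituted carbon C1. It expected N6 to reach toward C4, and it expected the substituents on C4 to donate electron density and favour the carbon-carbon bond. It expected the two new contacts to differ in length at the saddle point, with N6-C4 the longer. The forecaster expected an early transition state because the bonds should still be long and the dipole only mildly bent, and because forming two sigma bonds and a stable ring should release a lot of energy.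

Now we turn to the calculation. The path runs in one stage, and the saddle point has a single imaginary frequency of 388i cm-1. Of the stretching of the two forming bonds in the imaginary mode, C7-C1 makes up 75%.

How high is the climb to that saddle point? Unless something else is named, an energy here is an electronic energy at ωB97M-V/def2-TZVP on geometries from B3LYP-D3(BJ)/def2-SVP in the gas phase and a barrier is counted from the complex of the two partners. With the saddle point and the minima on both sides kept as optimised at B3LYP-D3(BJ)/def2-SVP, the barrier in electronic energy above the complex of the two partners in the gas phase comes to 13.3 kcal/mol at B3LYP-D3(BJ)/def2-SVP, 14.2 kcal/mol at B3LYP-D3(BJ)/def2-TZVP, 15.4 kcal/mol at M06-2X/6-311+G(d,p), 16.0 kcal/mol at ωB97X-D/6-311+G(d,p) and 15.5 kcal/mol at ωB97M-V/def2-TZVP. The blind forecast of 12.0 kcal/mol for the barrier in electronic energy above the complex of the two partners at ωB97M-V/def2-TZVP//B3LYP-D3(BJ)/def2-SVP in the gas phase turned out 3.5 kcal/mol too low. Between the two ends of the path, we write down a reaction energy that comes to -56.8 kcal/mol between the minima at the two ends of the path, in electronic energy at ωB97M-V/def2-TZVP//B3LYP-D3(BJ)/def2-SVP in the gas phase.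

Next we go to the geometry of the saddle point. The optimised structure has C7-C1 at 2.18 Å at the transition state. The forecast of 2.15 Å for C7-C1 turned out 0.03 Å too short, which counts as a hit. For the other new bond, the same structure has N6-C4 at 2.52 Å. The forecast of 2.50 Å for N6-C4 turned out 0.02 Å too short, which counts as a hit. For scale, the product end of the path has C7-C1 at 1.52 Å at the product end of the path and N6-C4 at 1.49 Å.

How far have the bonds come by the saddle point? The bond orders are of Wiberg's kind, in the IAO basis and the charges are IAO charges, at B3LYP-D3(BJ)/def2-SVP. The new bonds stand at a C7-C1 bond order of 0.32 at the transition state and an N6-C4 bond order of 0.18. Among the bonds already present on the board, we find a C7-N8 bond order of 2.04, a C1-C4 bond order of 1.57 and an N8-N6 bond order of 1.47. On the atoms of partner A, we set -0.21 e on C7 at the reactant end of the path beside -0.15 e on C7 at the transition state, and -0.41 e on N6 at the reactant end of the path beside -0.40 e on N6 at the transition state. C7-C1 has made 32% of its change in bond order, and N6-C4 has made 19% of its change in bond order. The two forming bonds have made 25% of their change in bond order on average. The blind forecast that the transition state would be early holds: the transition state is early.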